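`C[N+:9]([B-:4](F)(F)[CH2:2][C:6](c1ccc(Cl)cc1)=[CH2:8])=[CH2:3]`

How does the carbon chain on boron reach the imine carbon in this adduct, and how high is the barrier on the way?

Begin with the ring of atoms in which the bonds change. It has six members: C2, B4, N9, C3, C8 and C6, in that order around the ring. Here is the reaction as drawn: `C[N+:9]([B-:4](F)(F)[CH2:2][C:6](c1ccc(Cl)cc1)=[CH2:8])=[CH2:3]>>C[N:9]([B:4](F)F)[CH2:3][CH2:8][C:6](c1ccc(Cl)cc1)=[CH2:2]`. As drawn, from left to right, this step is a transfer of the allyl group from boron to the imine carbon within the adduct of an allylborane with an imine, over a ring of six, giving an aminoborane.

Let us read the left-hand side atom by atom. N9 bears a methyl group, carries the formal positive charge and is doubly bonded to C3. B4 is bonded to N9, holds two fluorines and the formal negative charge, and is also joined to C2. From C2 the chain goes on to C6, which bears the chlorophenyl group and a double bond to C8.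

Now compare the right-hand side. C8-C3 forms, and this new bond joins the two atoms that stand next to each other in the ring. C2-B4 breaks, so boron no longer holds the chain. C6-C2 rises to a double bond, C8-C6 drops to a single bond, and N9-C3 drops to a single bond. B4 and N9 stay joined, and neither carries a formal charge on the right-hand side. As drawn, then, one bond forms and one breaks.

The drawing leaves open what happens between these two sides, and for that we need the calculation. Throughout, the bond orders are of Wiberg's kind, in the IAO basis and the charges are IAO charges.

Let us walk the path from its reactant end. The setting, unless another is named: electronic energy, B3LYP-D3(BJ)/def2-SVP, the gas phase, with a barrier measured from the minimum at the reactant end of the path.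

Keep your eye on C8-C3 and C2-B4: once 2% of the stretch of the path in which the bonds change lies behind, the electronic energy at B3LYP-D3(BJ)/def2-SVP in the gas phase has come to 1.0 kcal/mol above the minimum at the reactant end of the path; C8-C3 measures 2.62 Å (bond order 0.12), C2-B4 measures 1.67 Å (0.81).

Where does the transition state lie? 36% of the stretch of the path in which the bonds change lies before the transition state. The calculation reaches that saddle point at a 3.4 kcal/mol barrier above the minimum at the reactant end of the path, in electronic energy at B3LYP-D3(BJ)/def2-SVP in the gas phase. Beside that figure stands a 6.8 kcal/mol barrier above the minimum at the reactant end of the path, in electronic energy at ωB97M-V/def2-TZVP//B3LYP-D3(BJ)/def2-SVP in the gas phase.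

Is the saddle point early or late? Early or late is judged here by the bond orders: on average the two forming and breaking bonds have come 30% of their way at the transition state (early under 40%, late over 60%), which makes it early; the place on the way, in per cent of the stretch, is a second measure.

Which of C8-C3 and C2-B4 has come further at the transition state? At the transition state, C8-C3 is further along than C2-B4.

Do the two bonds change together or one after the other? Along the path C8-C3 changes before C2-B4. In figures, C8-C3 is half changed at 41% of the stretch of the path in which the bonds change, and C2-B4 is half changed at 60% of that stretch.

Return to C8-C3 and C2-B4: once 99% of the stretch of the path in which the bonds change lies behind, the electronic energy at B3LYP-D3(BJ)/def2-SVP in the gas phase has come to 18.3 kcal/mol below the minimum at the reactant end of the path; C8-C3 measures 1.56 Å (bond order 0.96), C2-B4 measures 2.51 Å (0.08). The point at 99% of that stretch is not the path's end: its energy stands 5.0 kcal/mol above the minimum at the product end of the path. The step as a whole comes out at a reaction energy of -23.3 kcal/mol between the minima at the two ends of the path, in electronic energy at B3LYP-D3(BJ)/def2-SVP in the gas phase.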